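At the reactant end of the path stand two molecules, the diazo compound `C=C[C:9](C(=O)OC)=[N+:7]=[N-:5]` and the alkyne `N#CC[C:6]#[CH:3]`. The step as drawn is `C=C[C:9](C(=O)OC)=[N+:7]=[N-:5].N#CC[C:6]#[CH:3]>>C=C[C@@:9]1(C(=O)OC)[N:7]=[N:5][CH:3]=[C:6]1CC#N`. The step drawn here, read from left to right, is a 1,3-dipolar cycloaddition of a diazo compound to an alkyne.

In the diazo compound, C9 carries a vinyl group and the ester group and is joined by a double bond to N7, and N7 is joined by a double bond to the terminal atom N5. N7 bears a formal positive charge and N5 a formal negative charge. In the alkyne, C6 and C3 share a triple bond; C3 bears a hydrogen atom, and C6 bears a methylene group that leads on to the cyano group.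

The drawn product shows which bonds must form: C9-C6 forms and N5-C3 forms, so two new bonds close a ring of five atoms, C9, N7, N5, C3 and C6. C9-N7 drops to a single bond. C6-C3 stands as a triple bond in the alkyne and as a double bond in the ring. N7-N5 is drawn double on both sides, and the product carries no formal charges. In the product C9 bears four single bonds, to the vinyl group, the ester group, N7 and C6.

What the structures leave open is the energy along the path and the place of its transition state. What follows is electronic energy at B3LYP-D3(BJ)/def2-SVP in the gas phase, with each barrier counted from the complex of the two partners, wherever nothing else is named. The bond orders are of Wiberg's kind, in the IAO basis and the charges are IAO charges.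

How high is the transition state? The calculation finds a barrier that comes to 22.3 kcal/mol in electronic energy above the complex of the two partners at B3LYP-D3(BJ)/def2-SVP in the gas phase. Beside it stands a barrier that comes to 25.3 kcal/mol in electronic energy above the complex of the two partners at ωB97M-V/def2-TZVP//B3LYP-D3(BJ)/def2-SVP in the gas phase. Where on the path does it lie? 36% of the stretch of the path in which the bonds change lies before the transition state. Is it early or late? Early or late is judged here by the bond orders: on average the two forming bonds have come 30% of their way at the transition state (early under 40%, late over 60%), which makes it early; the place on the way, in per cent of the stretch, is a second measure. Along the path the bonds change in one stage.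

The bonds to look at next are C9-C6 and N5-C3. 52% of the way along the stretch of the path in which the bonds change, the electronic energy at B3LYP-D3(BJ)/def2-SVP in the gas phase lies 18.5 kcal/mol above the complex of the two partners; C9-C6 measures 2.13 Å (bond order 0.46), N5-C3 measures 1.96 Å (0.57). Then the same two bonds, C9-C6 and N5-C3, come up again. 97% of the way along that stretch, the energy lies at -25.6 kcal/mol; C9-C6 measures 1.61 Å (bond order 0.91), N5-C3 measures 1.50 Å (1.04). From the point at 97% of that stretch the energy has 6.7 kcal/mol yet to fall to the minimum at the product end of the path. The calculation gives a reaction energy that comes to -32.3 kcal/mol in electronic energy between the minima at the two ends of the path at B3LYP-D3(BJ)/def2-SVP in the gas phase.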